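The 3,5-difluorophenyl member is drawn as `Fc1cc(F)cc([CH2:8][OH:5])c1.C[N:2]=[CH2:6]>>Fc1cc(F)cc([CH:8]=[O:5])c1.C[NH:2][CH3:6]`, and the dimethoxymethyl member as `COC(OC)[CH2:8][OH:5].C[N:2]=[CH2:6]>>COC(OC)[CH:8]=[O:5].C[NH:2][CH3:6]`.

The two reactions shown share their class: either one, taken from left to right as drawn, is an uncatalysed transfer of two hydrogens from an alcohol to an imine.

In the 3,5-difluorophenyl member and the dimethoxymethyl member alike, the imine stands on the left-hand side, with a double bond between C6 and N2 and a methyl group on N2, and dimethylamine stands on the right-hand side. Beside the imine, each left-hand side holds a primary alcohol, in which C8 bears H8 and the hydroxyl group O5-H5. Each right-hand side holds an aldehyde, with C8 as its carbonyl carbon. The right-hand side has two bonds that the left-hand side lacks, H8-C6 and H5-N2; H8-C8 and O5-H5 are gone. C6-N2 drops to a single bond, and C8-O5 rises to a double bond.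

The one group that is changed is the substituent on C8. In the 3,5-difluorophenyl member, C8 is joined to a benzene ring that carries fluorine at both positions meta to that junction. In the dimethoxymethyl member, C8 is joined to a carbon bearing one hydrogen and two methoxy groups. On both sides of each reaction, this group sits directly on C8, an atom whose bonds change; the fluorine atoms and the methoxy groups lie further off.

The reaction energies compared are electronic ones, from the single level B3LYP-D3(BJ)/def2-SVP; a difference of 1.0 kcal/mol or less is too close to call; above that, the lower reaction energy is the more negative or less positive one; for both members the reaction energy is taken between the separate, relaxed molecules of the two sides, right-hand side less left-hand side; the structures of reactants and products were optimised once, in the gas phase, and both media use them.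

In the gas phase the reaction energy of the 3,5-difluorophenyl member is -11.6 kcal/mol and that of the dimethoxymethyl member -3.6 kcal/mol: a difference of 8.0 kcal/mol, and the 3,5-difluorophenyl member lies lower.

For the reaction energy in a conductor-like polarizable continuum model of acetonitrile the calculation returns -10.4 kcal/mol for the 3,5-difluorophenyl member and -2.5 kcal/mol for the dimethoxymethyl member; the two differ by 7.9 kcal/mol, with the 3,5-difluorophenyl member the lower.

On paper, the dimethoxymethyl member's reaction forwards and the 3,5-difluorophenyl member's backwards add up to an exchange, whose energy is the dimethoxymethyl member's reaction energy less the 3,5-difluorophenyl member's.

As the medium changes, the 3,5-difluorophenyl member's reaction energy shifts by +1.2 kcal/mol, the dimethoxymethyl member's by +1.1 kcal/mol; the difference reads +8.0 kcal/mol in the gas phase and +7.9 kcal/mol in the conductor-like model of acetonitrile and so changes by 0.1 kcal/mol.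

In this class, where 133 pairs of 123 reactions are counted, this change of medium shifts a reaction energy by 0.6 kcal/mol and the difference within a pair by 0.5 kcal/mol, median sizes; in eight pairs out of ten the difference changes by at most 1.0 kcal/mol; a lower member can be named in the gas phase in 91 pairs: in the conductor-like model of acetonitrile the same member is lower in 89, the other in none, and the call is too close in 2; that count includes this pair.

If the pair is a new one of this class, estimate the difference in the conductor-like model of acetonitrile by the one in the gas phase; eight times out of ten the two lie within 1.0 kcal/mol; the ranking is kept in 89 of 91 ranked pairs; single reaction energies are shifted more, but less than twice as much: 0.6 kcal/mol against 0.5 kcal/mol in the median; agreement between the two settings is counted; the accuracy of the continuum model is a separate matter.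

For this pair the rule is off by 0.1 kcal/mol, a miss within the 1.0 kcal/mol that covers eight pairs in ten; the ranking is the same both times: the 3,5-difluorophenyl member lies lower in the gas phase and in the conductor-like model of acetonitrile.

How often such an estimate holds was counted on some computed cases of the class; for further cases it may hold less often.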